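`CS(=O)(=O)[N:8]=[N+:5]=[N-:7].C[CH:9]=[CH2:6]`

Pair notes, azide plus alkene. What stays the same in both reactions: the azide `CS(=O)(=O)[N:8]=[N+:5]=[N-:7]`, with the sulfonyl group on N8, and an alkene whose end carbon C6 bears two hydrogens and no group. The methyl member, as drawn, runs `CS(=O)(=O)[N:8]=[N+:5]=[N-:7].C[CH:9]=[CH2:6]>>CS(=O)(=O)[N:8]1[N:5]=[N:7][C@H:9](C)[CH2:6]1`. N8-C6 forms and N7-C9 forms, C6-C9 drops to a single bond, and N8-N5 drops to a single bond. The product `C[C@@H:9]1[CH2:6][N:8](S(C)(=O)=O)[N:5]=[N:7]1` has a ring of five atoms: N8, N5, N7, C9, C6, with N5 and N7 joined by a double bond.

What changes is one group, the one on C9: methyl in one reaction, dimethylcarbamoyl in the other, where the alkene is `[CH2:6]=[CH:9]C(=O)N(C)C`. C9 is itself a reacting atom, the carbon that picks up N7; the group stands directly on an atom that gains a bond.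

Open questions. What does the swap do to the barrier? Does anything change at N7-C9, the bond on the carbon with the group? And at N8-C6, at the other end of the alkene?

Energies now. Unless the sentence names something else, read every energy as electronic energy at ωB97M-V/def2-TZVP on geometries from B3LYP-D3(BJ)/def2-SVP in the gas phase and every barrier as measured from the separated molecules. Across the pair in the calculation, from the methyl member to the dimethylcarbamoyl member the barrier in electronic energy above the separated molecules at ωB97M-V/def2-TZVP//B3LYP-D3(BJ)/def2-SVP in the gas phase goes down by 6.1 kcal/mol, from 19.4 kcal/mol to 13.3 kcal/mol.

On to the transition states. Throughout, by bond order is meant the Wiberg bond order in the IAO basis, by charge the IAO charge, at B3LYP-D3(BJ)/def2-SVP. In the methyl member the reacting atoms form a ring of five atoms at the transition state. In the dimethylcarbamoyl member they form a ring of five atoms as well, s-cis, the oxygen of the carbonyl group on C9 on the same side of its bond to C9 as the double bond C6-C9. As for position along the path, the transition state is early in both members.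

The group sits on C9. The next bond to ask about is N7-C9. How far has it come in each member? The share of its change in bond order that N7-C9 has made at the transition state of the methyl member, 36%, and that at the transition state of the dimethylcarbamoyl member, 32%, are about the same. Then the bond at the carbon with no group, N8-C6: how far has that one come? The share of its change in bond order that N8-C6 has made at the transition state of the dimethylcarbamoyl member, 40%, is larger than that at the transition state of the methyl member, 33%.

Charges on the two alkene carbons come next, C9 with its group and then C6. In the calculation, the charge on C9 at the transition state of the dimethylcarbamoyl member, -0.22 e, is more negative than that at the transition state of the methyl member, -0.11 e. At the other carbon, the charge on C6 at the transition state of the methyl member, -0.24 e, is more negative than that at the transition state of the dimethylcarbamoyl member, -0.20 e.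

Where does the step end? The drawn products differ only in the group on C9, and in the calculation the reaction energy in electronic energy between the separate, relaxed molecules of the two sides at ωB97M-V/def2-TZVP//B3LYP-D3(BJ)/def2-SVP in the gas phase for the methyl member, -31.4 kcal/mol, and that for the dimethylcarbamoyl member, -31.5 kcal/mol, are about the same.

Now N8, the azide nitrogen that carries the sulfonyl group. At this atom, the charge on N8 at the transition state of the methyl member, -0.46 e, is more negative than that at the transition state of the dimethylcarbamoyl member, -0.41 e. Does the charge on N8 go along with the barrier in this pair?

In this pair the lower barrier in electronic energy above the separated molecules at ωB97M-V/def2-TZVP//B3LYP-D3(BJ)/def2-SVP in the gas phase goes with the less negative charge on N8 at the transition state.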